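Straight off the drawing, `CC(C)C[C-:6]([CH:9]=[CH2:5])[N+:4](C)=[CH2:1]>>CC(C)C[C:6]1=[CH:9][CH2:5][CH2:1][N:4]1C`, the groups at the reacting atoms: C6, the carbon with the formal negative charge, carries an isobutyl group and the vinyl unit made of C9 and C5, and it is also bonded to N4. The step drawn here, read from left to right, is a 1,5-electrocyclisation of a C-vinyl azomethine ylide. N4 holds the formal positive charge, a methyl group and a double bond to the methylene carbon C1. C5 is the vinyl terminus, a methylene end, and C9, between it and C6, bears one hydrogen. The left side is one open-chain molecule, neutral overall with its two opposite formal charges, and its reacting chain of five atoms runs C1, N4, C6, C9, C5. The right side, `CC(C)C[C:6]1=[CH:9][CH2:5][CH2:1][N:4]1C`, is a five-membered ring made of those same atoms, with no formal charges. C1-C5 is the one new bond, and it closes the ring. No bond breaks outright. C6-C9 rises to a double bond. N4-C1 drops to a single bond, and C9-C5 drops to a single bond. In the product, N4 is an amine nitrogen attached to the alkene carbon C6, which makes the molecule a cyclic enamine. Electronic energies in the gas phase are used throughout; one set of geometries, optimised at B3LYP-D3(BJ)/def2-SVP, serves both levels; reaction energies are differences between the reactant and the product, each at its lowest located minimum. At M06-2X/def2-TZVP this step's reaction energy is -42.5 kcal/mol; at ωB97M-V/def2-TZVP it is -47.1 kcal/mol, a shift of -4.6 kcal/mol. In this class, with 124 steps counted, the same change of level shifts the reaction energy by -3.5 kcal/mol in the median, by -4.4 kcal/mol to -2.1 kcal/mol in eight of ten; this step is among those counted and lies under that span. On a further step of the class, take 3.5 kcal/mol off the value at M06-2X/def2-TZVP, and the result estimates its reaction energy at ωB97M-V/def2-TZVP; the margin is 1.4 kcal/mol, that span's farthest reach from its median; it is the shift's spread that the margin measures: how near either level comes to the true value is another matter. Applied to this step, the rule turns -42.5 kcal/mol into -46.0 kcal/mol (less 3.5 kcal/mol); at ωB97M-V/def2-TZVP the calculation gives -47.1 kcal/mol, a gap of 1.1 kcal/mol, inside the margin; since the margin is the span's longer side, a step beyond the end nearer the median can still lie inside it.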